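The alkyne stays the same in both reactions: `C#Cc1ccoc1`, a furan ring that carries a triple bond with a terminal hydrogen. The partner is an azide in both. Drawn with labels on the reacting atoms, the 4-cyanophenyl reaction is `N#Cc1ccc([N:4]=[N+:5]=[N-:2])cc1.c1cc([C:6]#[CH:1])co1>>N#Cc1ccc(-[n:4]2[n:5][n:2][cH:1][c:6]2-c2ccoc2)cc1`. C6 is the alkyne carbon bonded to the furan ring, and C1 is the terminal alkyne carbon. N4 is the azide nitrogen that bears the group, N5 the central nitrogen, and N2 the terminal one. The same two bonds form in both reactions, N4-C6 and N2-C1.

What differs? Only the group on N4: a 4-cyanophenyl group in `N#Cc1ccc([N:4]=[N+:5]=[N-:2])cc1` and a vinyl group in `C=C[N:4]=[N+:5]=[N-:2]`. N4 is one end of the new bond N4-C6. The changed group therefore sits directly on a reacting atom.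

What does this one change do to the barrier? Throughout this account, the level is ωB97M-V/def2-TZVP//B3LYP-D3(BJ)/def2-SVP in the gas phase, the energies are given in electronic energy and a barrier is counted from the separated molecules, unless something else is named. In the calculation, going from the vinyl member to the 4-cyanophenyl member lowers the barrier in electronic energy above the separated molecules at ωB97M-V/def2-TZVP//B3LYP-D3(BJ)/def2-SVP in the gas phase by 1.6 kcal/mol, from 20.2 kcal/mol to 18.6 kcal/mol.

What happens at the transition state, bond by bond? The group stands on N4, and the bond to ask about is N4-C6. In the optimised saddle points, N4-C6 at the transition state of the 4-cyanophenyl member, 2.35 Å, is longer than that bond at the transition state of the vinyl member, 2.28 Å.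

Then comes the other new bond, N2-C1, which joins the terminal nitrogen to the terminal alkyne carbon. Here, N2-C1 at the transition state of the vinyl member, 2.09 Å, is longer than that bond at the transition state of the 4-cyanophenyl member, 2.05 Å.

How do the two distances stand within each member? N2-C1 at the transition state of the 4-cyanophenyl member, 2.05 Å, is shorter than N4-C6, 2.35 Å, and N2-C1 at the transition state of the vinyl member, 2.09 Å, is shorter than N4-C6, 2.28 Å.

Bond orders come in next: by bond order is meant the Wiberg bond order in the IAO basis, at B3LYP-D3(BJ)/def2-SVP. How far have the two forming bonds come at the saddle point? The mean share of their change in bond order that the two forming bonds have made at the transition state of the vinyl member, 22%, and that at the transition state of the 4-cyanophenyl member, 22%, are about the same, and the transition state is early in both members.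

How evenly do the two bonds change? The synchronicity at the transition state of the vinyl member, 0.85, is larger than that at the transition state of the 4-cyanophenyl member, 0.76.

Where does each reaction end? Each ends in its ring product, `N#Cc1ccc(-n2nncc2-c2ccoc2)cc1` and `C=Cn1nncc1-c1ccoc1`. For these two products, the reaction energy in electronic energy between the separate, relaxed molecules of the two sides at ωB97M-V/def2-TZVP//B3LYP-D3(BJ)/def2-SVP in the gas phase for the vinyl member, -70.7 kcal/mol, and that for the 4-cyanophenyl member, -70.1 kcal/mol, are about the same.

The barriers also have a second reading: the barrier in electronic energy above the separated molecules at B3LYP-D3(BJ)/def2-SVP in the gas phase for the vinyl member, 13.8 kcal/mol, is higher than that for the 4-cyanophenyl member, 12.1 kcal/mol.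

Does the N4-C6 distance at the transition state go along with the barrier in this pair?

In this pair the lower barrier in electronic energy above the separated molecules at ωB97M-V/def2-TZVP//B3LYP-D3(BJ)/def2-SVP in the gas phase goes with the longer N4-C6 distance at the transition state.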